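How high is the barrier when this diazo ester closes its ring, and what does the transition state look like?

Good question, and it helps to begin where a forecaster begins, with the structures alone. The forecaster could see the drawn reaction, `COC(=O)[C:8]([C:3](C1CCC1)=[CH2:9])=[N+:4]=[N-:7]>>COC(=O)[C:8]1=[C:3](C2CCC2)[CH2:9][N:7]=[N:4]1`, and it was told the bonds that change, the level and the medium. It could see no number of the calculation.

As drawn, from left to right, this step is a 1,5-electrocyclisation of a vinyldiazo compound to a 3H-pyrazole.

Read the drawing with me. C8 carries the ester group and the diazo unit, whose nitrogens are N4 and N7. C8 is also joined to C3, and C3 carries the cyclobutyl ring and the methylene end C9. The terminal nitrogen N7 reaches over to C9, and C9-N7 forms. The product has a five-membered ring. In that ring C3-C8 rises to a double bond, and C9-C3 and C8-N4 each drop to a single bond.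

The forecaster reasoned that the ester group would make the starting diazo compound unusually stable. It reasoned that part of this stabilisation would be lost at the transition state, so the ester should raise the barrier. The forecaster assumed that the cyclobutyl group would have only a small effect on the barrier. The forecaster judged that the closure would be clearly exergonic, and it expected an early transition state with the new bond still long. The forecaster concluded with one figure for the barrier and one for the length of C9-N7.

Now to what the calculation gives. Before any energy, a word on terms: what follows is free energy (low modes after Grimme, 1 M) at ωB97M-V/def2-TZVP on geometries from B3LYP-D3(BJ)/def2-SVP in the gas phase wherever nothing else is named, with each barrier counted from the reactant at its lowest located minimum. Comparing the two sides of the step, the calculation arrives at a reaction energy in free energy (low modes after Grimme, 1 M) between the separate, relaxed molecules of the two sides at ωB97M-V/def2-TZVP//B3LYP-D3(BJ)/def2-SVP in the gas phase that comes to -9.3 kcal/mol. The ring closure faces a 26.7 kcal/mol barrier in free energy (low modes after Grimme, 1 M) above the reactant at its lowest located minimum at ωB97M-V/def2-TZVP//B3LYP-D3(BJ)/def2-SVP in the gas phase. The blind forecast of 23.0 kcal/mol for the barrier in free energy (low modes after Grimme, 1 M) above the reactant at its lowest located minimum at ωB97M-V/def2-TZVP//B3LYP-D3(BJ)/def2-SVP in the gas phase lies 3.7 kcal/mol under the calculated value.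

Next comes the new bond. The optimised transition state has C9-N7 at 2.15 Å at the transition state. The forecast of 2.25 Å for C9-N7 is 0.10 Å longer than the calculated value and counts as a hit. The finished ring carries C9-N7 at 1.47 Å at the product end of the path.

Then we look at the electrons. Bond orders are Wiberg bond orders in the IAO basis and charges are IAO charges, at B3LYP-D3(BJ)/def2-SVP. The saddle point shows C9-N7 with a bond order of 0.46 at the transition state, C3-C8 with a bond order of 1.32 and C9-C3 with a bond order of 1.43. Between the two nitrogens stands N4-N7 with a bond order of 2.12. The carbon end of the new bond has a charge of -0.33 e on C9 at the reactant end of the path, beside a charge of -0.34 e on C9 at the transition state. The nitrogen end has a charge of -0.07 e on N7 at the reactant end of the path, beside a charge of -0.07 e on N7 at the transition state.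

Along the path the bonds change in one stage. C9-N7 has covered 42% of the way to its product bond order at the transition state. As to where the saddle point lies on the path, the blind forecast that the transition state would be early does not hold: the transition state is central.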